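Bonds to make and break, by atom label, starting from `CC(C)[CH:2]=[C:1]=O.COC(=O)OC[CH:4]=[O:6]>>COC(=O)OC[C@H:4]1[C@H:2](C(C)C)[C:1](=O)[O:6]1`. The step drawn here, read from left to right, is a [2+2] cycloaddition of a ketene with a carbonyl compound to a beta-lactone.

Two bonds form: C2-C4 and C1-O6. No bond breaks outright. C2-C1 drops to a single bond, and C4-O6 drops to a single bond. The ketene is `CC(C)[CH:2]=[C:1]=O`, with C1 as its central carbon and C2 as the carbon that carries an isopropyl group and one hydrogen. The aldehyde is `COC(=O)OC[CH:4]=[O:6]`, with C4 as the carbonyl carbon and O6 as its oxygen. C4 carries one hydrogen and a methylene group, and that methylene is bonded through oxygen to a methyl carbonate. The product is `COC(=O)OC[C@@H:4]1[O:6][C:1](=O)[C@H:2]1C(C)C`, one molecule holding a four-membered ring of three carbons and one oxygen. In that ring C1 is the carbonyl carbon, joined to O6 on one side and C2 on the other, while C4 stands between C2 and O6. The isopropyl group and the carbonate side chain stand on adjacent ring carbons. C2 and C4 are drawn as stereocentres with a defined configuration on the product side, and neither is a stereocentre on the reactant side.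

Energies, geometries and harmonic frequencies alike come from B3LYP-D3(BJ)/def2-SVP, gas phase; throughout this class two molecules become one; the two reaction energies told here are taken between the separate, relaxed molecules of the two sides, as the product side's energy less the reactant side's; 298.15 K, every species an ideal gas at 1 atm. This step's reaction energy is -38.3 kcal/mol in electronic energy and -19.2 kcal/mol in free energy: a correction of +19.1 kcal/mol. +15.1 kcal/mol is the entropy term by itself: two freely moving molecules have become one, which trades translation and rotation for vibration; beside the entropy term stands +4.0 kcal/mol of zero-point energy and thermal enthalpy. For the 22,021 computed steps of whatever class in which two molecules become one, the largest with 28 non-hydrogen atoms, the middle one of the corrections is +18.1 kcal/mol; four in five stay between +16.1 kcal/mol and +19.7 kcal/mol; so a step of no known class is estimated by its electronic reaction energy plus 18.1 kcal/mol, with 2.0 kcal/mol as the margin. The margin is too narrow for some kinds of joining, though, whose correction is only about 15 kcal/mol. The 383 steps counted for this class have their median correction at +18.2 kcal/mol, and four in five of the corrections lie between +17.1 kcal/mol and +19.0 kcal/mol; this step lies over that range. With the class known, add 18.2 kcal/mol to a further step's electronic reaction energy to get the one in free energy, with a margin of 1.1 kcal/mol, as far as that range reaches from the median; both margins are on the correction between the two kinds of energy, neither on the level's own error. For this step the count of molecules alone leads to -20.2 kcal/mol, the calculation to -19.2 kcal/mol: a gap of 1.0 kcal/mol, inside the count's margin of 2.0 kcal/mol. The class's rule yields -38.3 kcal/mol plus 18.2 kcal/mol, that is -20.1 kcal/mol, and leaves 0.9 kcal/mol to the computed -19.2 kcal/mol: inside the class's margin of 1.1 kcal/mol; the nearer estimate is the class's; since the class's margin is the longer side of the class's range, a step beyond the end nearer the median can still lie inside that margin.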